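In `COC[NH2+:5][BH3-:1].C[C:3](c1ncco1)=[O:8]>>COC[NH:5][BH2:1].C[C@H:3](c1ncco1)[OH:8]`, the bonds H5-O8 and H1-C3 form, and H5-N5 and B1-H1 break. The step drawn here, read from left to right, is a transfer of two hydrogens from an amine borane to a carbonyl group. In the drawing, H5 is bonded to N5, which carries a formal positive charge, and H1 is bonded to B1, which carries a formal negative charge. N5 also bears a methoxymethyl group. C3 bears a methyl group and a five-membered ring with one nitrogen and one oxygen, and its double bond goes to O8. C3-O8 drops to a single bond. How high is the saddle point between the two ends of this step? Is its height one number, or does the number depend on the kind of energy quoted and on the point from which it is counted? Every number below belongs to one and the same saddle point.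

Unless something else is named, barriers are counted from the separated molecules and given in electronic energy, in the gas phase, at ωB97M-V/def2-TZVP//B3LYP-D3(BJ)/def2-SVP. Here the calculation gives a barrier of 7.4 kcal/mol in electronic energy above the separated molecules at ωB97M-V/def2-TZVP//B3LYP-D3(BJ)/def2-SVP in the gas phase. Which terms move this number? Zero-point energy is the vibrational energy that a molecule keeps even in its lowest vibrational state. Once that term is included, the step has a barrier of 6.6 kcal/mol in electronic energy with zero-point energy above the separated molecules at ωB97M-V/def2-TZVP//B3LYP-D3(BJ)/def2-SVP in the gas phase. Enthalpy comes next, with a barrier of 5.7 kcal/mol in enthalpy above the separated molecules at ωB97M-V/def2-TZVP//B3LYP-D3(BJ)/def2-SVP in the gas phase. The free energy brings a barrier of 19.4 kcal/mol in free energy (harmonic, 1 atm) above the separated molecules at ωB97M-V/def2-TZVP//B3LYP-D3(BJ)/def2-SVP in the gas phase. The treatment of the low modes leads to a barrier of 20.4 kcal/mol in free energy (low modes after Grimme, 1 atm) above the separated molecules at ωB97M-V/def2-TZVP//B3LYP-D3(BJ)/def2-SVP in the gas phase. The standard state is the last term on this ladder, with a barrier of 17.6 kcal/mol in free energy (harmonic, 1 M) above the separated molecules at ωB97M-V/def2-TZVP//B3LYP-D3(BJ)/def2-SVP in the gas phase and then a barrier of 18.6 kcal/mol in free energy (low modes after Grimme, 1 M) above the separated molecules at ωB97M-V/def2-TZVP//B3LYP-D3(BJ)/def2-SVP in the gas phase.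

From where is the barrier counted? The separated molecules are one zero, and the minimum that the two molecules form at the reactant end of the path is a second. The second zero gives a barrier of 18.8 kcal/mol in electronic energy above the complex of the two partners at ωB97M-V/def2-TZVP//B3LYP-D3(BJ)/def2-SVP in the gas phase. The same zero brings a barrier of 18.6 kcal/mol in free energy (harmonic, 1 atm) above the complex of the two partners at ωB97M-V/def2-TZVP//B3LYP-D3(BJ)/def2-SVP in the gas phase. Counted from the complex of the two partners the barrier in electronic energy at B3LYP-D3(BJ)/def2-SVP in the gas phase is 14.4 kcal/mol higher than counted from the separated molecules. One caution: in a basis of this size each partner borrows the other's basis functions once the two are close, which lowers the complex and the transition state by a few kcal/mol against the separated molecules (basis-set superposition).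

The path closes with a reaction energy that comes to -12.9 kcal/mol in electronic energy between the minima at the two ends of the path at ωB97M-V/def2-TZVP//B3LYP-D3(BJ)/def2-SVP in the gas phase. It also carries a reaction energy that comes to -10.5 kcal/mol in electronic energy between the minima at the two ends of the path at B3LYP-D3(BJ)/def2-SVP in the gas phase.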